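The forecaster could see the structures, the bonds that change, the level, the medium and the question put to it; it could see no number of the calculation. Drawn out, the reaction is `c1ccc([N+:7](=[CH2:1])[O-:3])cc1.c1cncc([C:2]#[CH:4])c1>>c1ccc([N:7]2[CH2:1][CH:4]=[C:2](c3cccnc3)[O:3]2)cc1`. The step drawn here, read from left to right, is a 1,3-dipolar cycloaddition of a nitrone to an alkyne. Partner A is `[CH2:1]=[N+:7]([O-:3])c1ccccc1`, which bears C1, O3 and N7, and partner B is `[CH:4]#[C:2]c1cccnc1`, which bears C2 and C4.

What can anyone read off this drawing? In partner A, the methylene end C1 is doubly bonded to N7, and N7 carries the phenyl ring and the negatively charged oxygen O3. In partner B, a triple bond joins C2 and C4; C4 carries a hydrogen and C2 carries the pyridine ring. Two bonds form, C1-C4 and O3-C2, and the product is a five-membered ring of C1, C4, C2, O3 and N7. C1-N7 drops to a single bond, and the drawn product has a double bond between C4 and C2. The drawing leaves open how high the barrier stands, how long the two new bonds are at the transition state, and where on the path that point falls.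

The forecaster reasoned that the unsubstituted C1 would interact best with C4, the electron-poor terminal carbon. It expected the carbon-carbon bond to be the more advanced at the transition state and the carbon-oxygen bond to stand at a greater distance. The forecaster argued that the linear alkyne would have to bend. It reasoned that a free energy counted from a loosely bound complex should carry an entropic cost. The forecaster concluded that both costs should weigh on the barrier. It expected a transition state neither early nor late but central, with the ring only partly assembled.

A careful reader asks for the basics before anything else: what connects the two ends of the path? The path runs in one stage, through a saddle point with a single imaginary frequency of 379i cm-1. What motion does that mode carry? Of the stretching of the two forming bonds in the imaginary mode, C1-C4 makes up 75%, and of the stretching of the two forming bonds in the imaginary mode, O3-C2 makes up 25%.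

How long are the two contacts at that saddle point? The optimised structure has a C1-C4 distance of 2.17 Å at the transition state. The forecast of 2.15 Å for C1-C4 turned out 0.02 Å too short, which counts as a hit. At the oxygen end of the ring, the same structure has an O3-C2 distance of 2.29 Å. The forecast of 2.30 Å for O3-C2 turned out 0.01 Å too long, which counts as a hit. A distance needs a yardstick, so what do the same pairs of atoms reach in the ring? The closed ring has a C1-C4 distance of 1.50 Å at the product end of the path and an O3-C2 distance of 1.37 Å.

How far have the bonds come, by a measure other than distance? By bond order is meant the Wiberg bond order in the IAO basis, at B3LYP-D3(BJ)/def2-SVP. The two new contacts carry a C1-C4 bond order of 0.35 at the transition state and an O3-C2 bond order of 0.22. The bonds of the starting partners stand at a C1-N7 bond order of 1.37, a C4-C2 bond order of 2.48 and an N7-O3 bond order of 1.25. What fraction of the change is that for each new bond? C1-C4 has covered 34% of the way to its product bond order, and O3-C2 has covered 22% of the way to its product bond order. On average the two forming bonds stand at 28% of their change in bond order. The blind forecast that the transition state would be central does not hold: this is an early transition state. And the sequence along the path? Along the path C1-C4 changes before O3-C2.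

Where do the frontier orbitals sit? Partner A has the HOMO of partner A at -6.2 eV at B3LYP-D3(BJ)/def2-SVP and the LUMO of partner A at -1.6 eV at B3LYP-D3(BJ)/def2-SVP. Partner B has the HOMO of partner B at -6.9 eV at B3LYP-D3(BJ)/def2-SVP and the LUMO of partner B at -1.5 eV at B3LYP-D3(BJ)/def2-SVP. Which pairing lies closer? The gap from the HOMO of partner A to the LUMO of partner B at B3LYP-D3(BJ)/def2-SVP, 4.7 eV, is smaller than the gap from the HOMO of partner B to the LUMO of partner A at B3LYP-D3(BJ)/def2-SVP, 5.3 eV.

That leaves the energies, and a convention has to come before them: here the level is M06-2X/def2-TZVP//B3LYP-D3(BJ)/def2-SVP in the gas phase, energies are told in free energy (low modes after Grimme, 1 M) and a barrier is measured from the complex of the two partners, save where something else is named. What does it cost to bring each partner into its saddle-point shape? The electronic distortion energy of partner A at B3LYP-D3(BJ)/def2-SVP in the gas phase, 8.6 kcal/mol, and that of partner B, 8.2 kcal/mol, are about the same. Set against this cost stands an electronic interaction energy of -13.8 kcal/mol between the two distorted partners at the transition state at B3LYP-D3(BJ)/def2-SVP in the gas phase. What waits at the end of the path? The ring comes with a reaction energy that comes to -41.5 kcal/mol between the minima at the two ends of the path, in free energy (low modes after Grimme, 1 M) at M06-2X/def2-TZVP//B3LYP-D3(BJ)/def2-SVP in the gas phase. And how high is the pass itself? One measure of it is a barrier of 3.1 kcal/mol above the separated molecules, in electronic energy at B3LYP-D3(BJ)/def2-SVP in the gas phase. The measure that this account goes by is a barrier of 17.1 kcal/mol above the complex of the two partners, in free energy (low modes after Grimme, 1 M) at M06-2X/def2-TZVP//B3LYP-D3(BJ)/def2-SVP in the gas phase. The blind forecast of 22.0 kcal/mol for the barrier in free energy (low modes after Grimme, 1 M) above the complex of the two partners at M06-2X/def2-TZVP//B3LYP-D3(BJ)/def2-SVP in the gas phase turned out 4.9 kcal/mol too high.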